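Start with the groups at the reacting atoms, as you can read them off this drawing: `[H]/N=[CH:8]\[CH:5]=[C:6](\N)[O:2]C>>[H]/N=[CH:8]\[O:2]C.N[C:6]#[CH:5]`. The class of this step gathers steps that start from one molecule, drawn from a public data set and recomputed at one level, in each of which, as here, a carbon-oxygen bond forms, a carbon-carbon bond breaks, a carbon-oxygen bond breaks and a carbon-carbon double bond becomes a triple bond. Membership goes by the changing bonds and by which of them share an atom, not by what else the molecule bears; the largest member has 10 non-hydrogen atoms. What is the starting molecule? It is an open chain of three carbons, with C5 between C8 and C6. C8 is an imine carbon: it carries a hydrogen and a double bond to a nitrogen that bears its own hydrogen. C5 carries one hydrogen and is joined to C6 by a carbon-carbon double bond. C6 carries an amino group and O2, and O2 carries a methyl group. Which bonds change? There are four of them. C8-O2 forms. C5-C8 breaks. C6-O2 breaks in the same step. C6-C5 rises to a triple bond. At the saddle point, C8, C5, C6 and O2 form a ring of four atoms. And what are the products? There are two molecules. In one, C8 now bears O2 with its methyl group, alongside its hydrogen and the imine nitrogen. In the other, a new carbon-carbon triple bond joins C6, which bears the amino group, to C5, which bears its hydrogen. In this class one molecule passes through the saddle point; level, geometries and harmonic frequencies: B3LYP-D3(BJ)/def2-SVP, gas phase; both barriers count from the minimum at the reactant end of the path. A barrier with zero-point energy is the electronic barrier plus the change in the energy that vibrations retain at absolute zero. A correction of -3.7 kcal/mol leads from this step's barrier of 88.2 kcal/mol in electronic energy to 84.5 kcal/mol with zero-point energy. Over 78 counted steps of the class: a median correction of -3.4 kcal/mol, -4.2 kcal/mol to -2.4 kcal/mol for four in five; this step's correction lies inside that range. A margin of 1.0 kcal/mol around the electronic barrier less 3.4 kcal/mol took in at least four in five of these steps: keep it for a further step. What the median correction gives here, 84.8 kcal/mol, misses the computed 84.5 kcal/mol by 0.3 kcal/mol: inside the margin.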